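I start with what is drawn. The reactant is `CC(C)(C)N(O)C(N)=O`, with labels `C[C:6](C)(C)[N:8](O)[C:3](N)=[O:5]`. C6 is a carbon that carries three methyl groups. It is bonded to N8. N8 also carries a hydroxyl group and is bonded to C3. C3 bears an amino group and is double-bonded to O5. The product is `C[C:6](C)(C)[O:5]/[C:3](N)=[N:8]/O`. There C6 stands on O5, and the hydroxyl group is still on N8.

I list the bonds. C6-N8 breaks. C6-O5 forms. In the drawing N8-C3 rises to a double bond. C3-O5 drops to a single bond. The reacting atoms C6, N8, C3 and O5 form a ring of four atoms at the transition state.

What would one expect from the structures alone? The forecaster reasoned that a tertiary carbon with three methyl groups could carry much positive charge while it moves. It thought that the hydroxyl group on N8 should make this nitrogen a better leaving group. It reasoned that the rest of the skeleton could spread negative charge over N8, C3 and O5. From both points the forecaster concluded that C6-N8 would change before C6-O5. The forecaster pictured the migrating carbon as gone from its old partner but not yet settled on the new one, so it guessed a central transition state. It expected the path to run in two stages, because it thought the two bond changes would be separated along the path. The forecaster argued that a four-centre arrangement without outside help should cost a lot of energy, and it guessed a barrier on that reasoning.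

Now I walk the path. I need conventions before any number. On energies: barriers are counted from the minimum at the reactant end of the path; unless something else is named they are given in electronic energy, in the gas phase, at B3LYP-D3(BJ)/def2-SVP. On bonds: the bond orders are of Wiberg's kind, in the IAO basis.

I stop on the way up and look at where C6 stands relative to N8 and O5: at 25% of the stretch of the path in which the bonds change the electronic energy at B3LYP-D3(BJ)/def2-SVP in the gas phase is 47.0 kcal/mol above the minimum at the reactant end of the path, with C6-O5 at 2.60 Å (bond order 0.04), C6-N8 at 2.06 Å (0.60).

Where is the top? In the calculation the transition state lies at 60% of the stretch of the path in which the bonds change. As to its position, the blind forecast that the transition state would be central holds: judged by how far the bond changes have come, the transition state is central.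

How high is it? The path's own top gives a barrier of 66.1 kcal/mol in electronic energy above the minimum at the reactant end of the path at B3LYP-D3(BJ)/def2-SVP in the gas phase. A single-point energy on the same geometries gives a barrier of 68.2 kcal/mol in electronic energy above the minimum at the reactant end of the path at ωB97M-V/def2-TZVP//B3LYP-D3(BJ)/def2-SVP in the gas phase. The blind forecast of 48.0 kcal/mol for the barrier in electronic energy above the minimum at the reactant end of the path at B3LYP-D3(BJ)/def2-SVP in the gas phase was 18.1 kcal/mol too low.

Next I ask about the sequence of the two bonds to C6. Here C6-N8 reaches half of its change at 39% of the stretch of the path in which the bonds change, and C6-O5 reaches half of its change at 71% of that stretch. Turning to the sequence: the blind forecast that C6-N8 would change before C6-O5 along the path holds: along the path C6-N8 changes before C6-O5.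

Does the path split into parts? The forecast that the path would run in two stages does not hold: along the path the bonds change in one stage.

I finish near the product end and look again at the two distances from C6: at 98% of the stretch of the path in which the bonds change the electronic energy at B3LYP-D3(BJ)/def2-SVP in the gas phase is 39.4 kcal/mol above the minimum at the reactant end of the path, with C6-O5 at 1.65 Å (bond order 0.77), C6-N8 at 2.60 Å (0.01).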